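What does "the barrier" of the step `COC(=O)[CH-:8][N+:9](=O)[O-].CC/[CH:5]=[CH:3]/[CH:7]=[O:6]>>CC[C@@H:5]([C@@H:8](C(=O)OC)[N+:9](=O)[O-])/[CH:3]=[CH:7]/[O-:6]` amount to, when one saddle point can be quoted as several numbers?

C8-C5 forms as the one new bond, and no atom leaves either partner. In the same step C5-C3 drops to a single bond, C3-C7 rises to a double bond and C7-O6 drops to a single bond. As drawn, the formal negative charge stands on C8 in the reactant, where that carbon carries the ester group and the nitro group, and it stands on O6 in the product. C5 carries the ethyl group, and both C5 and C8 are stereocentres in the product as drawn. The step drawn here, read from left to right, is a conjugate addition to an unsaturated carbonyl compound.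

Three things are open. How high does the saddle point of this addition stand over the two separated molecules? What becomes of that height as each further term enters the energy? And where does the step lead once the saddle point is passed?

What follows is electronic energy at ωB97M-V/def2-TZVP on geometries from B3LYP-D3(BJ)/ma-def2-SVP (with p functions on hydrogen) in a conductor-like polarizable continuum model of dimethyl sulfoxide wherever nothing else is named, with each barrier counted from the separated molecules; the geometries were optimised in that medium too. The ladder of energies starts here, with a barrier of 11.1 kcal/mol in electronic energy above the separated molecules at ωB97M-V/def2-TZVP//B3LYP-D3(BJ)/ma-def2-SVP (with p functions on hydrogen) in a conductor-like polarizable continuum model of dimethyl sulfoxide.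

Zero-point energy is the vibrational energy that a molecule keeps even in its lowest quantum state. Going from electronic energy to electronic energy with zero-point energy at B3LYP-D3(BJ)/ma-def2-SVP (with p functions on hydrogen) in a conductor-like polarizable continuum model of dimethyl sulfoxide raises the barrier, counted from the separated molecules, by 1.3 kcal/mol. With this term the step shows a barrier of 12.4 kcal/mol in electronic energy with zero-point energy above the separated molecules at ωB97M-V/def2-TZVP//B3LYP-D3(BJ)/ma-def2-SVP (with p functions on hydrogen) in a conductor-like polarizable continuum model of dimethyl sulfoxide. Next on the ladder comes a barrier of 12.1 kcal/mol in enthalpy above the separated molecules at ωB97M-V/def2-TZVP//B3LYP-D3(BJ)/ma-def2-SVP (with p functions on hydrogen) in a conductor-like polarizable continuum model of dimethyl sulfoxide.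

Free energy is the next kind to consider. Going from electronic energy to free energy (harmonic, 1 atm) at B3LYP-D3(BJ)/ma-def2-SVP (with p functions on hydrogen) in a conductor-like polarizable continuum model of dimethyl sulfoxide raises the barrier, counted from the separated molecules, by 13.7 kcal/mol. The calculation places the step at a barrier of 24.8 kcal/mol in free energy (harmonic, 1 atm) above the separated molecules at ωB97M-V/def2-TZVP//B3LYP-D3(BJ)/ma-def2-SVP (with p functions on hydrogen) in a conductor-like polarizable continuum model of dimethyl sulfoxide.

The treatment of the low modes is the next setting to change. Going from electronic energy to free energy (low modes after Grimme, 1 atm) at B3LYP-D3(BJ)/ma-def2-SVP (with p functions on hydrogen) in a conductor-like polarizable continuum model of dimethyl sulfoxide raises the barrier, counted from the separated molecules, by 14.9 kcal/mol. The saddle point now stands at a barrier of 26.0 kcal/mol in free energy (low modes after Grimme, 1 atm) above the separated molecules at ωB97M-V/def2-TZVP//B3LYP-D3(BJ)/ma-def2-SVP (with p functions on hydrogen) in a conductor-like polarizable continuum model of dimethyl sulfoxide.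

The standard state is the final setting, taken with each treatment in turn. Going from electronic energy to free energy (harmonic, 1 M) at B3LYP-D3(BJ)/ma-def2-SVP (with p functions on hydrogen) in a conductor-like polarizable continuum model of dimethyl sulfoxide raises the barrier, counted from the separated molecules, by 11.8 kcal/mol. The step then shows a barrier of 22.9 kcal/mol in free energy (harmonic, 1 M) above the separated molecules at ωB97M-V/def2-TZVP//B3LYP-D3(BJ)/ma-def2-SVP (with p functions on hydrogen) in a conductor-like polarizable continuum model of dimethyl sulfoxide. Going from electronic energy to free energy (low modes after Grimme, 1 M) at B3LYP-D3(BJ)/ma-def2-SVP (with p functions on hydrogen) in a conductor-like polarizable continuum model of dimethyl sulfoxide raises the barrier, counted from the separated molecules, by 13.0 kcal/mol. The final rung is a barrier of 24.1 kcal/mol in free energy (low modes after Grimme, 1 M) above the separated molecules at ωB97M-V/def2-TZVP//B3LYP-D3(BJ)/ma-def2-SVP (with p functions on hydrogen) in a conductor-like polarizable continuum model of dimethyl sulfoxide.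

Past the saddle point lies the product with its charge on O6. The step has a reaction energy in electronic energy between the minima at the two ends of the path at B3LYP-D3(BJ)/ma-def2-SVP (with p functions on hydrogen) in a conductor-like polarizable continuum model of dimethyl sulfoxide that comes to 8.1 kcal/mol. It also has a reaction energy in electronic energy between the minima at the two ends of the path at ωB97M-V/def2-TZVP//B3LYP-D3(BJ)/ma-def2-SVP (with p functions on hydrogen) in a conductor-like polarizable continuum model of dimethyl sulfoxide that comes to 3.7 kcal/mol.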